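`Br[C:2]#[N+:4][O-:6].CC[C:8](C)=[CH2:7]`

C2-C8 and O6-C7 are the bonds to be made in the reaction `Br[C:2]#[N+:4][O-:6].CC[C:8](C)=[CH2:7]>>CC[C@@:8]1(C)[C:2](Br)=[N:4][O:6][CH2:7]1`, and no bond has to be broken outright. The step drawn here, read from left to right, is a 1,3-dipolar cycloaddition of a nitrile oxide to an alkene. The left side holds two molecules, and every atom of both reappears in the single product. The nitrile oxide is a short unbranched chain: a bromine atom sits on C2, C2 is joined to N4 by a triple bond, and N4 is joined to O6 by a single bond. N4 carries a formal positive charge and O6 a formal negative charge. C2 has no neighbour other than the bromine atom and N4, and N4 has no neighbour other than C2 and O6. The alkene has five carbon atoms. Its double bond joins C7, a methylene end with two hydrogens and no other group, to C8, which carries a methyl group and an ethyl group and has no hydrogen of its own.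

The labels fix which end meets which. The carbon end of the nitrile oxide, C2, bonds to the substituted alkene carbon C8, and the oxygen end, O6, bonds to the methylene end C7. Both new bonds belong to the same step. C2-N4 drops to a double bond, and C8-C7 drops to a single bond. Between N4 and O6 the drawing shows a single bond on each side of the arrow. The formal charges on N4 and O6 are gone from the drawn product.

Read around the ring of the product, the atoms run C8, C2, N4, O6, C7 and back to C8. C2 keeps its bromine atom and now has C8 as a neighbour. C7 keeps its two hydrogens and now has O6 as a neighbour. C8 keeps its methyl and ethyl groups and now has four carbon neighbours: the methyl carbon, the ethyl carbon, C2 and C7. These four differ, so C8 is a stereocentre, and the product is drawn with one configuration there. At the saddle point the reacting atoms C2, N4, O6, C7 and C8 form a ring of five atoms.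

A bond's progress is the share made of its change in Wiberg bond order from end to end of the path; the energies, electronic, in the gas phase, at B3LYP-D3(BJ)/def2-SVP, count from the complex of the two partners. 13.0 kcal/mol is the barrier, -43.8 kcal/mol the reaction energy. At the saddle point C2-C8 measures 2.30 Å (bond order 0.25) and O6-C7 measures 2.36 Å (bond order 0.21). On the mean the two forming bonds have come 24% of their way at the saddle point; the 1,461 steps of its class computed alike show a median of 26%, eight of ten between 21% and 31%: this step lies inside that span. These steps split at their median reaction energy, -34.6 kcal/mol: the more downhill half has its saddle points at a median of 24%, the other half at 29%: in this class the bonds have come less far at the saddle points of the more downhill steps; this step is of the more downhill half. The 87 classes computed alike, cut in three by their median reaction energies: in the most downhill third (-107.9 kcal/mol to -31.5 kcal/mol) the classes' saddle points lie at a median of 27%, in the middle third at 39%, in the third at the uphill end (-9.5 kcal/mol to +39.7 kcal/mol) at 51%; this step's class, at -34.6 kcal/mol, is of the first third; for related steps textbooks know this direction, the more downhill the earlier the saddle point, as the Hammond postulate. In this step's class the bonds have come within 5 points of the class's median in eight of ten or more of the steps: so much to allow for on a next step of the class; less far the more downhill that next step is. For steps of this kind the more reliable ωB97M-V/def2-TZVP puts the reaction energy about 10 kcal/mol lower than B3LYP-D3(BJ)/def2-SVP does, which would make it about -54 kcal/mol for this step. At ωB97M-V/def2-TZVP the median reaction energy for this step's class would be about -45 kcal/mol in place of -34.6 kcal/mol.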